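Which groups sit on and next to the reacting atoms in `Br[C:8]#[N+:3][O-:2].FC(F)(F)Oc1ccc([C:9]#[N:5])cc1>>FC(F)(F)Oc1ccc(-[c:9]2[o:2][n:3][c:8](Br)[n:5]2)cc1`? In the nitrile oxide, C8 carries a bromine atom and is joined by a triple bond to N3, and N3 carries O2. As drawn, N3 has a formal positive charge and O2 a formal negative charge. In the nitrile, C9 is joined by a triple bond to N5 and carries a benzene ring, and the trifluoromethoxy group stands on that ring para to C9. N5 has no neighbour beyond C9.

As drawn, from left to right, this step is a 1,3-dipolar cycloaddition of a nitrile oxide to a nitrile.

Which atoms of the two molecules become bonded? The ends of the nitrile oxide unit are C8 and O2, and the two atoms of the cyano group are C9 and N5. C8 is joined to N5, and O2 is joined to C9.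

Which bonds change? Two bonds form: C8-N5 and O2-C9. C8-N3 drops to a double bond, and N5-C9 drops to a double bond. N3-O2 is drawn as a single bond on both sides of the reaction. No bond breaks, and the product holds every atom of the two molecules.

What shape do the reacting atoms take at the saddle point? There, C8, N3, O2, C9 and N5 form a ring of five atoms.

What is new in the product? It has a ring closed by C8-N5 and O2-C9, and it has no formal charges. In that ring, C8 bears the bromine atom between N3 and N5, and C9 bears the benzene ring between O2 and N5.

In this class two molecules meet at the saddle point; level, geometries and harmonic frequencies: B3LYP-D3(BJ)/def2-SVP, gas phase; both barriers count from the separated molecules. The energy that vibrations keep at absolute zero, the zero-point energy, differs between starting point and saddle point: that difference is added. A correction of +0.4 kcal/mol leads from 8.5 kcal/mol in electronic energy to 8.9 kcal/mol with zero-point energy.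

Over 56 counted reactions of the class: a median of +0.7 kcal/mol, +0.4 kcal/mol to +1.2 kcal/mol for four in five. What to try on a further reaction of the class: add 0.7 kcal/mol, allow a margin of 0.5 kcal/mol; at least four cases in five stayed inside that. Here: 9.2 kcal/mol by the sum, 8.9 kcal/mol by the calculation: 0.3 kcal/mol apart, inside the margin.

How often such an estimate holds was counted on some computed cases of the class; for further cases it may hold less often.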